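In `O=[N+]([O-])c1ccc([N:6]2[C:7](=O)[CH2:4][CH2:5]2)cc1>>O=[N+]([O-])c1ccc([N:6]=[C:7]=O)cc1.[CH2:4]=[CH2:5]` the bonds that have to be broken are C4-C7 and C5-N6, and no pair of atoms that stands apart on the left has to be newly joined.

The step drawn here, read from left to right, is a [2+2] cycloreversion of a beta-lactam to an alkene and an isocyanate.

The left side holds a single molecule, the beta-lactam, whose four-membered ring contains one nitrogen and three carbons. Within that ring, N6 is bonded to C5 and C7, and C4 links C5 to C7. C7 is the carbonyl carbon, with a double bond to an oxygen outside the ring. C4 and C5 are methylene carbons, each bearing two hydrogens. The third substituent on N6 is a benzene ring, which has a nitro group para to N6. The right side holds two separate molecules, an aryl isocyanate and ethene. N6-C7 rises to a double bond, and C7 then has two double bonds, one to N6 and one to its oxygen. N6 has two neighbours on this side: C7 and the carbon of the benzene ring. C4-C5 rises to a double bond, and these two methylene carbons make up the ethene, which carries no substituent.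

Only the level of the energy changes: the geometries are those of B3LYP-D3(BJ)/def2-SVP; electronic energies in the gas phase are used throughout; by reaction energy is meant the difference between the separate, relaxed molecules of the two sides.

For this step the calculation gives a reaction energy of 22.4 kcal/mol at B3LYP-D3(BJ)/def2-SVP and of 15.8 kcal/mol at B3LYP-D3(BJ)/def2-TZVP; the shift is -6.6 kcal/mol.

In this class, with 46 steps counted, the median shift is -6.6 kcal/mol, with eight of ten between -7.4 kcal/mol and -6.4 kcal/mol; this step is among those counted and lies inside that span.

For a further step in this class, the class's rule gives its reaction energy at B3LYP-D3(BJ)/def2-TZVP as the one at B3LYP-D3(BJ)/def2-SVP less 6.6 kcal/mol, with a margin of 0.8 kcal/mol, that span's farthest reach from its median; that margin is on the change of level alone.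

Worked on this step, 22.4 kcal/mol less 6.6 kcal/mol makes 15.8 kcal/mol: the value at B3LYP-D3(BJ)/def2-TZVP, to the tenth.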